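The bonds to be made in `CC(C)(C)[N+:5](=[CH2:2])[O-:6].FC(F)(F)[C:4]#[CH:1]>>CC(C)(C)[N:5]1[CH2:2][C:4](C(F)(F)F)=[CH:1][O:6]1` are C2-C4 and O6-C1. As drawn, from left to right, this step is a 1,3-dipolar cycloaddition of a nitrone to an alkyne. On the left stands the nitrone `[CH2:2]=[N+:5]([O-:6])C(C)(C)C`: N5 carries a tert-butyl group and a positive formal charge, O6 is a singly bonded oxygen with a negative formal charge, and C2 is a methylene carbon double-bonded to N5. Its partner `[CH:1]#[C:4]C(F)(F)F` is a terminal alkyne, with one hydrogen on C1 and a trifluoromethyl group on C4. The new bond C2-C4 joins the methylene end of the nitrone to the alkyne carbon that bears the trifluoromethyl group, and the new bond O6-C1 joins the oxygen to the alkyne carbon that bears the hydrogen. On the product side, C2-N5 drops to a single bond and C4-C1 drops to a double bond. The product `CC(C)(C)[N:5]1[CH2:2][C:4](C(F)(F)F)=[CH:1][O:6]1` is a dihydroisoxazole, a ring of five atoms running N5, C2, C4, C1, O6, and the two formal charges of the nitrone are gone from N5 and O6. In this ring C2 is a methylene carbon between N5 and C4, and the alkene carbons are C4, with the trifluoromethyl group, and C1, with one hydrogen. Reaction energies are differences between the separate, relaxed molecules of the two sides; one set of geometries, optimised at B3LYP-D3(BJ)/def2-SVP, serves both levels; the comparison is of electronic energies in the gas phase. This step's reaction energy reads -58.0 kcal/mol at B3LYP-D3(BJ)/def2-SVP and -50.7 kcal/mol at B3LYP-D3(BJ)/def2-TZVP: the reaction energy shifts by +7.3 kcal/mol. Among the 416 steps counted for this class, the median shift is +7.6 kcal/mol, with eight of ten between +6.4 kcal/mol and +8.9 kcal/mol; this step, one of those counted, lies inside that span. For a further step in this class, add 7.6 kcal/mol to its reaction energy at B3LYP-D3(BJ)/def2-SVP to estimate the one at B3LYP-D3(BJ)/def2-TZVP, usually to within 1.3 kcal/mol (how far the span above reaches from its median); the margin tells how well the one level can stand in for the other in this class, not how accurate either is. On this step: -58.0 kcal/mol plus 7.6 kcal/mol gives -50.4 kcal/mol; the value computed at B3LYP-D3(BJ)/def2-TZVP is -50.7 kcal/mol, 0.3 kcal/mol away, inside the margin.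

How often such an estimate holds was counted on some computed cases of the class; for further cases it may hold less often.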